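Question: for the hydrogen shift `FC(F)(F)c1cccc([C@H:3]2[CH:8]=[CH:1][CH:2]=[CH:4]2)c1>>FC(F)(F)c1cccc([C:3]2=[CH:8][CH:1]=[CH:2][CH2:4]2)c1`, how high is the barrier, and how does that figure depend on the way it is quoted?

Start from the structures as drawn. In the reactant `FC(F)(F)c1cccc([C@H:3]2[CH:8]=[CH:1][CH:2]=[CH:4]2)c1` the five-membered ring has one saturated carbon, C3. C3 carries the hydrogen H3 and also the aryl group, a benzene ring with a trifluoromethyl group in the meta position. Its ring neighbours are C8 and C4, and each of them belongs to a double bond. H3 moves to the neighbouring carbon: H3-C3 breaks and H3-C4 forms. C3-C8 rises to a double bond and C8-C1 drops to a single bond. C1-C2 rises to a double bond and C2-C4 drops to a single bond. In the product `FC(F)(F)c1cccc([C:3]2=[CH:8][CH:1]=[CH:2][CH2:4]2)c1` C4 is the saturated carbon, and the aryl group stands on a carbon of the diene.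

The forecaster reasoned that the ring keeps the two ends of the migration close, so the barrier should be low by nature. It reasoned that the aryl group is cut off from the diene in the reactant and conjugated with it in the product, so the product should be the more stable side. The trifluoromethyl group was expected to change this picture only slightly. The forecaster thought that partial conjugation at C3 in the transition state would bring the barrier somewhat below that of an unsubstituted ring.

Before any energy, the convention: barriers are counted from the reactant at its lowest located minimum; unless something else is named they are given in electronic energy, in the gas phase, at ωB97M-V/def2-TZVP//B3LYP-D3(BJ)/def2-SVP. For this shift the calculation finds a barrier in electronic energy above the reactant at its lowest located minimum at ωB97M-V/def2-TZVP//B3LYP-D3(BJ)/def2-SVP in the gas phase that comes to 24.4 kcal/mol. The blind forecast of 25.0 kcal/mol for the barrier in electronic energy above the reactant at its lowest located minimum at ωB97M-V/def2-TZVP//B3LYP-D3(BJ)/def2-SVP in the gas phase lies 0.6 kcal/mol over the calculated value and counts as a hit. Across the whole step the same calculation has a reaction energy in electronic energy between the separate, relaxed molecules of the two sides at ωB97M-V/def2-TZVP//B3LYP-D3(BJ)/def2-SVP in the gas phase that comes to -5.0 kcal/mol. On the energy balance of the two sides, the blind forecast of -4.0 kcal/mol for the reaction energy in electronic energy between the separate, relaxed molecules of the two sides at ωB97M-V/def2-TZVP//B3LYP-D3(BJ)/def2-SVP in the gas phase lies 1.0 kcal/mol over the calculated value and counts as a hit.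

Next, the level of theory: keeping the structures of the saddle point and of the minima on both sides as B3LYP-D3(BJ)/def2-SVP gave them, the barrier in electronic energy above the reactant at its lowest located minimum in the gas phase is 23.3 kcal/mol at B3LYP-D3(BJ)/def2-SVP, 24.4 kcal/mol at M06-2X/6-31G(d), 23.3 kcal/mol at ωB97X-D/def2-SVP and 24.4 kcal/mol at ωB97M-V/def2-TZVP. Against the geometry's own level, going from B3LYP-D3(BJ)/def2-SVP to M06-2X/6-31G(d)//B3LYP-D3(BJ)/def2-SVP, in electronic energy in the gas phase, raises the barrier, counted from the reactant at its lowest located minimum, by 1.1 kcal/mol. For the other functional in the small basis, going from B3LYP-D3(BJ)/def2-SVP to ωB97X-D/def2-SVP//B3LYP-D3(BJ)/def2-SVP, in electronic energy in the gas phase, moves the barrier, counted from the reactant at its lowest located minimum, by 0.1 kcal/mol, which counts as about the same.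

The medium comes at the end. With toluene as a continuum, going from the gas phase to a conductor-like polarizable continuum model of toluene at B3LYP-D3(BJ)/def2-SVP, in electronic energy, moves the barrier, counted from the reactant at its lowest located minimum, by 0.6 kcal/mol, which counts as about the same, and going from the gas phase to the SMD (solvation model based on density) continuum model of toluene at B3LYP-D3(BJ)/def2-SVP, in electronic energy, moves the barrier, counted from the reactant at its lowest located minimum, by 0.9 kcal/mol, which counts as about the same. With acetonitrile, going from the gas phase to a conductor-like polarizable continuum model of acetonitrile at B3LYP-D3(BJ)/def2-SVP, in electronic energy, lowers the barrier, counted from the reactant at its lowest located minimum, by 1.1 kcal/mol, and going from the gas phase to the SMD (solvation model based on density) continuum model of acetonitrile at B3LYP-D3(BJ)/def2-SVP, in electronic energy, lowers the barrier, counted from the reactant at its lowest located minimum, by 1.8 kcal/mol.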